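`c1ccc(O/[CH:8]=[CH:5]/[CH:3]=[CH2:9])cc1.FC[CH:2]=[O:6]`

I look at the groups first. A phenoxy group sits on C8, at one end of the carbon chain C8, C5, C3, C9. C9 is a bare methylene end. C2 is an aldehyde carbon, it carries a fluoromethyl group, and O6 is its oxygen. I write the step out: `c1ccc(O/[CH:8]=[CH:5]/[CH:3]=[CH2:9])cc1.FC[CH:2]=[O:6]>>FC[C@@H:2]1[C@H:8](Oc2ccccc2)[CH:5]=[CH:3][CH2:9][O:6]1`.

The step drawn here, read from left to right, is a hetero-Diels-Alder reaction of a diene with a heterodienophile.

I read the bonds next. C8-C2 forms and C9-O6 forms, so a new ring closes. In the same step C5-C3 rises to a double bond, while C8-C5, C3-C9 and C2-O6 each drop to a single bond. The transition state is endo, and its reacting atoms form a ring of six atoms.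

Two things remain to settle: how high the saddle point stands and where the step ends. The forecaster reasoned that the phenoxy oxygen on C8 would raise the highest occupied orbital of the diene. It reasoned that the fluorine would lower the empty orbital of the carbonyl. The forecaster expected the step to cost energy in the gas phase, since the carbonyl pi bond would be strong and the diene would have to adopt the shape that can close the ring. The forecaster judged that trading two pi bonds for two sigma bonds would be clearly downhill. It reasoned that the strong carbonyl pi bond would make this exchange less downhill than an all-carbon case.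

Now I need an energy. Here the level is ωB97M-V/def2-TZVP//B3LYP-D3(BJ)/def2-SVP in the gas phase, energies are told in electronic energy and a barrier is measured from the separated molecules, save where something else is named. The calculation gives a barrier of 25.2 kcal/mol above the separated molecules, in electronic energy at ωB97M-V/def2-TZVP//B3LYP-D3(BJ)/def2-SVP in the gas phase. The blind forecast of 22.0 kcal/mol for the barrier in electronic energy above the separated molecules at ωB97M-V/def2-TZVP//B3LYP-D3(BJ)/def2-SVP in the gas phase turned out 3.2 kcal/mol too low.

I hold the geometries fixed now and change the method. Level after level on the same structures (the saddle point and the minima on both sides, from B3LYP-D3(BJ)/def2-SVP), the barrier in electronic energy above the separated molecules in the gas phase reads 18.6 kcal/mol at B3LYP-D3(BJ)/def2-SVP, 27.4 kcal/mol at B3LYP/6-31G(d), 20.6 kcal/mol at M06-2X/6-31G(d), 25.5 kcal/mol at ωB97X-D/6-311+G(d,p) and 25.2 kcal/mol at ωB97M-V/def2-TZVP. I take the shifts one at a time. From B3LYP-D3(BJ)/def2-SVP to B3LYP/6-31G(d)//B3LYP-D3(BJ)/def2-SVP the barrier, counted from the separated molecules, rises by 8.8 kcal/mol; both barriers are in electronic energy in the gas phase. Then, from B3LYP-D3(BJ)/def2-SVP to M06-2X/6-31G(d)//B3LYP-D3(BJ)/def2-SVP the barrier, counted from the separated molecules, rises by 2.0 kcal/mol; both barriers are in electronic energy in the gas phase. And from B3LYP-D3(BJ)/def2-SVP to ωB97X-D/6-311+G(d,p)//B3LYP-D3(BJ)/def2-SVP the barrier, counted from the separated molecules, rises by 6.9 kcal/mol; both barriers are in electronic energy in the gas phase.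

I turn to where the step leads. The path has a -20.2 kcal/mol reaction energy between the minima at the two ends of the path, in electronic energy at ωB97M-V/def2-TZVP//B3LYP-D3(BJ)/def2-SVP in the gas phase. It also has a -17.3 kcal/mol reaction energy between the minima at the two ends of the path, in electronic energy at B3LYP-D3(BJ)/def2-SVP in the gas phase. The molecules show a -25.7 kcal/mol reaction energy between the separate, relaxed molecules of the two sides, in electronic energy at ωB97M-V/def2-TZVP//B3LYP-D3(BJ)/def2-SVP in the gas phase. The blind forecast of -18.0 kcal/mol for the reaction energy in electronic energy between the separate, relaxed molecules of the two sides at ωB97M-V/def2-TZVP//B3LYP-D3(BJ)/def2-SVP in the gas phase turned out 7.7 kcal/mol too high.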